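This case opens at the reactant end of the path, before any bond has started to change. The step as drawn is `C/[N:2]=[N+:3](\C)[N-:4]C(=O)C(F)(F)F.COC[C:8]#[CH:7]>>COC[C:8]1=[CH:7][N:2](C)[N:3](C)[N:4]1C(=O)C(F)(F)F`. As drawn, from left to right, this step is a 1,3-dipolar cycloaddition of an azimine to an alkyne.

One partner is the azimine `C/[N:2]=[N+:3](\C)[N-:4]C(=O)C(F)(F)F`, a chain of three nitrogen atoms. N2 carries a methyl group and is joined by a double bond to N3. N3 carries a second methyl group and the formal positive charge, and a single bond joins it to N4. N4 carries the formal negative charge and a trifluoroacetyl group: the carbonyl carbon of that group is bonded directly to N4, and the same carbon bears the trifluoromethyl group. The other partner is the alkyne `COC[C:8]#[CH:7]`. Its triple bond joins C7 and C8. C7 is the terminal carbon and bears one hydrogen. C8 bears a methoxymethyl group: a methylene carbon links C8 to the ether oxygen, and that oxygen carries a methyl group.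

The product as drawn is `COC[C:8]1=[CH:7][N:2](C)[N:3](C)[N:4]1C(=O)C(F)(F)F`. Reading it against the two partners, two bonds form. N2-C7 is a new bond between the methyl-bearing end of the nitrogen chain and the terminal alkyne carbon. N4-C8 is a new bond between the acylated end of the chain and the alkyne carbon that bears the methoxymethyl group. N2-N3 drops to a single bond. C7-C8 drops from a triple to a double bond. No bond is drawn as breaking, and the product is drawn with no formal charges. In the product, C8, C7, N2, N3 and N4 make up one closed ring. Every labelled atom keeps the group it brought: the hydrogen on C7, the methoxymethyl group on C8, a methyl group each on N2 and N3, the trifluoroacetyl group on N4. The trifluoroacetyl and methoxymethyl groups therefore stand on N4 and C8, the two atoms of one new bond. The methyl group on N2 and the hydrogen on C7 stand on the two atoms of the other.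

At the saddle point the reacting atoms form a ring of five atoms. A path was followed from that point down to both ends. How far have N2-C7 and N4-C8 come there, and where does this step stand among its like?

Counted from the complex of the two partners, the energies are electronic, at B3LYP-D3(BJ)/def2-SVP in the gas phase; how far a bond has come is measured by the share made of its change in Wiberg bond order from end to end of the path. 11.6 kcal/mol is the barrier, -52.3 kcal/mol the reaction energy. The saddle point has N2-C7 at 2.07 Å (bond order 0.38) and N4-C8 at 2.25 Å (bond order 0.26). On the mean the two forming bonds have come 30% of their way at the saddle point; the 158 steps of its class computed alike show a median of 30%, eight of ten between 28% and 32%: this step lies inside that span. Up to a reaction energy of -51.5 kcal/mol, their median, these steps make up the more downhill half, with saddle points at a median of 29%; the other half at 30%: within a point of each other: in this class the two halves do not part; this step is of the more downhill half. Three classes computed alike, in the order of their median reaction energies, each with that median and with the median of how far the bonds have come at its saddle points: this step's own class, 158 steps: -51.5 kcal/mol, 30%; 53 steps of the kind a [2+2] cycloaddition of a ketene with an alkene to a cyclobutanone: -28.4 kcal/mol, 41%; 71 steps of the kind a 1,3-dipolar cycloaddition of nitrous oxide to an alkene: +0.9 kcal/mol, 42%. In this step's class the bonds have come within 2 points of the class's median in eight of ten or more of the steps: so much to allow for on a next step of the class. At the more reliable ωB97M-V/def2-TZVP the median reaction energy for the 1,3-dipolar cycloaddition of nitrous oxide to an alkene would be about -5 kcal/mol in place of +0.9 kcal/mol, so over half of the steps counted for it are downhill, not uphill.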